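`FC(F)(F)c1ccc([C:3]#[CH:8])cc1.Cl[B:7](Cl)[Cl:2]`

The alkyne has a terminal carbon, C8, that carries one hydrogen, and an inner carbon, C3, that is bonded to a benzene ring. The same ring bears a trifluoromethyl group para to C3. The other molecule is a boron atom, B7, with three chlorines on it, and one of these is Cl2. The reaction as drawn is `FC(F)(F)c1ccc([C:3]#[CH:8])cc1.Cl[B:7](Cl)[Cl:2]>>FC(F)(F)c1ccc(/[C:3](=[CH:8]/[B:7](Cl)Cl)[Cl:2])cc1`.

As drawn, from left to right, this step is a haloboration of an alkyne, boron and the halogen adding to one side over four centres.

Reading across the arrow, C8-B7 forms, C3-Cl2 forms and B7-Cl2 breaks. C3 and C8 share a triple bond on the left and a double bond on the right. In the product, boron is attached to C8, the carbon with the hydrogen, and the chlorine to C3, the carbon bonded to the ring. How high is the saddle point between these two ends, and does one number describe it?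

An answer needs a convention: unless something else is named, an energy here is an electronic energy at ωB97M-V/def2-TZVP on geometries from B3LYP-D3(BJ)/def2-SVP in the gas phase, and a barrier is counted from the separated molecules. For this step the calculation arrives at a barrier of 13.7 kcal/mol in electronic energy above the separated molecules at ωB97M-V/def2-TZVP//B3LYP-D3(BJ)/def2-SVP in the gas phase.

Does that figure stay put when the same structures are scored at other levels? The barrier in electronic energy above the separated molecules in the gas phase, always with the saddle point and the minima on both sides as optimised at B3LYP-D3(BJ)/def2-SVP, comes to 9.2 kcal/mol at B3LYP-D3(BJ)/def2-SVP, 13.3 kcal/mol at B3LYP/6-31G(d), 15.1 kcal/mol at M06-2X/6-311+G(d,p), 17.4 kcal/mol at M06-2X/def2-TZVP and 13.7 kcal/mol at ωB97M-V/def2-TZVP.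

How far does each of these stand from the level that produced the geometries? For the first comparison, going from B3LYP-D3(BJ)/def2-SVP to B3LYP/6-31G(d)//B3LYP-D3(BJ)/def2-SVP, in electronic energy in the gas phase, raises the barrier, counted from the separated molecules, by 4.1 kcal/mol. Next, going from B3LYP-D3(BJ)/def2-SVP to M06-2X/6-311+G(d,p)//B3LYP-D3(BJ)/def2-SVP, in electronic energy in the gas phase, raises the barrier, counted from the separated molecules, by 5.9 kcal/mol. In the last comparison, going from B3LYP-D3(BJ)/def2-SVP to M06-2X/def2-TZVP//B3LYP-D3(BJ)/def2-SVP, in electronic energy in the gas phase, raises the barrier, counted from the separated molecules, by 8.2 kcal/mol.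

And what happens to the barrier once a continuum medium surrounds the molecules? One solvent enters through two models: going from the gas phase to a conductor-like polarizable continuum model of acetonitrile at B3LYP-D3(BJ)/def2-SVP, in electronic energy, lowers the barrier, counted from the separated molecules, by 5.9 kcal/mol, and going from the gas phase to the SMD (solvation model based on density) continuum model of acetonitrile at B3LYP-D3(BJ)/def2-SVP, in electronic energy, lowers the barrier, counted from the separated molecules, by 6.4 kcal/mol. The second solvent enters through two models as well: going from the gas phase to a conductor-like polarizable continuum model of toluene at B3LYP-D3(BJ)/def2-SVP, in electronic energy, lowers the barrier, counted from the separated molecules, by 3.1 kcal/mol, and going from the gas phase to the SMD (solvation model based on density) continuum model of toluene at B3LYP-D3(BJ)/def2-SVP, in electronic energy, lowers the barrier, counted from the separated molecules, by 3.1 kcal/mol.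

Where does the step lead once the saddle point is passed? The step shows a -13.5 kcal/mol reaction energy in electronic energy between the minima at the two ends of the path at B3LYP-D3(BJ)/def2-SVP in the gas phase. The path ends with a -12.4 kcal/mol reaction energy in electronic energy between the minima at the two ends of the path at ωB97M-V/def2-TZVP//B3LYP-D3(BJ)/def2-SVP in the gas phase.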